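Read the groups before anything else. One molecule carries a cyclopropyl group on its nitrogen, the other a methyl ester on its nitrile carbon, and both groups sit directly on atoms that take part in the step. The reaction as drawn is `C1CC1[N+:8](=[CH2:4])[O-:7].COC(=O)[C:2]#[N:3]>>COC(=O)[C:2]1=[N:3][CH2:4][N:8](C2CC2)[O:7]1`. The step drawn here, read from left to right, is a 1,3-dipolar cycloaddition of a nitrone to a nitrile.

The nitrone `C1CC1[N+:8](=[CH2:4])[O-:7]` has a chain of three reacting atoms: its methylene end, C4, is double-bonded to N8, and N8 is singly bonded to O7. N8 carries the formal positive charge and O7 the formal negative one. N8 also holds the cyclopropyl group, joined through one of that three-membered ring's carbons. C4 bears two hydrogens and no substituent. The nitrile `COC(=O)[C:2]#[N:3]` has C2 triple-bonded to N3. C2 also bears the carbonyl carbon of the ester group, and N3 has no substituent at all.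

Two bonds form in this step, both between the two molecules. C4, the methylene end of the nitrone, forms a new bond to N3, the nitrile nitrogen. O7, the oxygen end, forms a new bond to C2, the nitrile carbon. Within the nitrone, C4-N8 drops to a single bond. Within the nitrile, N3-C2 goes from triple to double as drawn. N8-O7 is drawn single on both sides of the arrow.

The product `COC(=O)[C:2]1=[N:3][CH2:4][N:8](C2CC2)[O:7]1` has a new five-membered ring of C2, N3, C4, N8 and O7, and both formal charges are gone. The ester group sits on C2, which is double-bonded to N3, the cyclopropyl group sits on N8, and C4 is a ring methylene between N3 and N8.

Counted from the separated molecules; in this class two molecules meet at the saddle point; all at B3LYP-D3(BJ)/def2-SVP in the gas phase, the geometries and harmonic frequencies too. Zero-point energy is what a molecule's vibrations keep at absolute zero; a barrier takes in its change from starting point to saddle point. This reaction's barrier: 6.1 kcal/mol in electronic energy, 7.6 kcal/mol with zero-point energy; the correction is +1.5 kcal/mol. 49 reactions counted for the class: a median correction of +1.5 kcal/mol, four in five between +1.1 kcal/mol and +1.7 kcal/mol. Among these reactions a correction of +1.5 kcal/mol brought the electronic barrier to the one with zero-point energy, within a margin of 0.4 kcal/mol, in at least four cases in five. Here: 7.6 kcal/mol by the sum, 7.6 kcal/mol by the calculation: 0.0 kcal/mol apart, inside the margin.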